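Take the two bonds that have to break in `C[Si](C)(C)C/C=[C:5]1/[CH2:8][C:1](=O)[O:2]1>>C[Si](C)(C)CC=[C:5]=[CH2:8].O=[C:1]=[O:2]`: C8-C1 and O2-C5. As drawn, from left to right, this step is a loss of carbon dioxide from a 4-alkylidene beta-lactone to an allene.

The reactant is built on a four-membered ring, and going round it one meets O2, C1, C8 and C5. C1 is the carbonyl carbon of the lactone: it bears an oxygen by a double bond outside the ring and is joined to the ring oxygen O2 and to C8. C8 is a methylene carbon with two hydrogens, standing between C1 and C5. C5 is bound to O2 and C8 and, by a double bond outside the ring, to a carbon that carries no label. That alkene carbon holds one hydrogen and a methylene group, and this methylene group is attached to a trimethylsilyl group. Two carbons therefore lie between C5 and the silicon, which carries three methyl groups.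

The two bonds that break are both ring bonds, and they share no atom. Each of the two remaining ring bonds then has a new role: C8-C5 rises to a double bond, and C1-O2 rises to a double bond. No hydrogen changes its place, and no atoms that were apart are joined. The ring is gone from the products. C5 now bears two double bonds, one to C8 and one to the unlabelled carbon, and C8 is the methylene end of the allene. C1 bears two double bonds to oxygen in carbon dioxide, one of them to O2. The silicon side chain stays on the unlabelled end of the allene.

Geometries from B3LYP-D3(BJ)/def2-SVP; on them electronic energies in the gas phase, barriers from the reactant at its lowest located minimum. +4.1 kcal/mol: by so much this step's barrier moves from B3LYP-D3(BJ)/def2-SVP, 43.4 kcal/mol, to ωB97M-V/def2-TZVP, 47.5 kcal/mol. The 39 steps of its class computed alike show +3.8 kcal/mol in the median for that change, eight of ten between +3.2 kcal/mol and +4.4 kcal/mol: this step lies inside that span. For a next step of this class computed alike: add the class's median to the barrier at B3LYP-D3(BJ)/def2-SVP and allow for 0.6 kcal/mol: in eight of ten or more of these steps the sum lay that near the barrier at ωB97M-V/def2-TZVP. For this step the sum is 47.2 kcal/mol and the barrier at ωB97M-V/def2-TZVP 47.5 kcal/mol: 0.3 kcal/mol apart, within the allowance; taken as it is, the barrier at B3LYP-D3(BJ)/def2-SVP misses that at ωB97M-V/def2-TZVP by 4.1 kcal/mol; this step is one of the 39 steps counted.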